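On seeing the structures, the forecaster thought of a four-centre exchange in which overlap around the ring should be poor. The drawn reaction is `C[CH:8]=[CH2:7].O=[CH:1][NH:9]O>>C[C@@H:8]([CH:1]=O)[CH2:7][NH:9]O`. C8-C1 forms, C7-N9 forms, and N9-C1 breaks, all inside a ring of four reacting atoms. To keep the names straight, partner A is `O=[CH:1][NH:9]O`, which bears C1 and N9, and partner B is `[CH2:7]=[CH:8]C`, which bears C7 and C8.

What would have to be known to guess the height of the climb? The forecaster reasoned that nothing in either molecule would relieve the poor overlap. It reasoned that the amide bond should be held more firmly than a plain carbon-nitrogen single bond, and that this cost would have to be paid before the new bonds could repay it. From this the forecaster expected a very high barrier. What of the two new bonds at the saddle point? The forecaster expected the carbon-nitrogen contact at the terminal carbon to be the shorter of the two, and it reasoned that the carbon-carbon bond would be the longer one at equilibrium anyway. Where along the path would the saddle point lie? The forecaster pictured the old bond as largely broken and the new ones as substantially developed, and it concluded that the geometry would be central.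

Now the calculation. The geometry comes up as the opening question, and the saddle point shows 1.91 Å for C8-C1 and 2.04 Å for C7-N9 and 1.53 Å for N9-C1 at the transition state. The guess that C7-N9 would be shorter than C8-C1 does not hold. For reference, the path ends with a C8-C1 distance of 1.52 Å at the product end of the path and a C7-N9 distance of 1.46 Å, and it starts with an N9-C1 distance of 1.36 Å at the reactant end of the path.

Distances alone do not say how far a bond has changed. A convention is needed: bond orders are Wiberg bond orders in the IAO basis and charges are IAO charges. With that settled, C8-C1 stands at 51% of its change in bond order at the transition state, and C7-N9 stands at 37% of its change in bond order. For the amide bond, N9-C1 stands at 33% of its change in bond order. That bond is less broken than the forecaster pictured. Over the set, the three forming and breaking bonds have made 40% of their change in bond order on average. As to the shape of the path, along the path the bonds change in one stage.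

How high is the climb? Here too a convention has to stand: what follows is electronic energy at B3LYP-D3(BJ)/def2-SVP in the gas phase wherever nothing else is named, with each barrier counted from the complex of the two partners. The calculation gives a 51.1 kcal/mol barrier in electronic energy above the complex of the two partners at B3LYP-D3(BJ)/def2-SVP in the gas phase. Across the whole step it gives a reaction energy of -5.6 kcal/mol in electronic energy between the minima at the two ends of the path at B3LYP-D3(BJ)/def2-SVP in the gas phase. Which molecule pays for reaching the saddle-point geometry? By the calculation, the electronic distortion energy of partner A at B3LYP-D3(BJ)/def2-SVP in the gas phase, 32.6 kcal/mol, is larger than that of partner B, 11.2 kcal/mol.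

That leaves the guesses, item by item. On the carbon-carbon contact, the blind forecast of 2.20 Å for C8-C1 at the transition state came out 0.29 Å too long. On the carbon-nitrogen contact, the forecast of 2.05 Å for C7-N9 came out 0.01 Å too long, which counts as a hit. On the place of the saddle point, the blind forecast that the transition state would be central holds: the saddle point is central. On the climb, the blind forecast of 58.0 kcal/mol for the barrier in electronic energy above the complex of the two partners at B3LYP-D3(BJ)/def2-SVP in the gas phase came out 6.9 kcal/mol too high.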